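`CC/[CH:3]=[N+:8](/C)[CH2-:7].CO/[CH:1]=[CH:4]/C`

Start with five atoms today: C3, N8 and C7 in one partner, C1 and C4 in the other. They make up the ring in which the bonds change, and I want you to keep your eye on that ring all the way through. Here is the reaction as drawn: `CC/[CH:3]=[N+:8](/C)[CH2-:7].CO/[CH:1]=[CH:4]/C>>CC[C@@H:3]1[N:8](C)[CH2:7][C@H:4](C)[C@H:1]1OC`. The step drawn here, read from left to right, is a 1,3-dipolar cycloaddition of an azomethine ylide to an alkene.

Now read the structures with me. In the first partner, C3 carries an ethyl group and a hydrogen, and it is joined to N8 by a double bond. N8 carries a methyl group and the formal positive charge. C7 is a methylene end and carries the formal negative charge. In the second partner, C1 and C4 are joined by a double bond; C1 carries a methoxy group and C4 a methyl group.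

Compare the two sides of the arrow. Two bonds form, C3-C1 and C7-C4. C3-N8 drops to a single bond, and C1-C4 drops to a single bond. The formal charges on N8 and C7 are gone on the right, and the drawn product holds a ring of five atoms. The transition state on this path is exo. Endo and exo go by the alkene's methyl group here, and not by its ether group.

What stays open for you is where that transition state lies on the path and how high it stands. Let us set the terms for what comes. For the energies, here the level is B3LYP-D3(BJ)/def2-SVP in the gas phase, energies are told in electronic energy and a barrier is measured from the complex of the two partners, save where something else is named. Charges are IAO charges and bond orders are Wiberg bond orders in the IAO basis.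

Now walk along the path. Take the two new bonds, C3-C1 and C7-C4. 25% of the way along the stretch of the path in which the bonds change, the electronic energy at B3LYP-D3(BJ)/def2-SVP in the gas phase lies 5.7 kcal/mol above the complex of the two partners; C3-C1 measures 2.57 Å (bond order 0.18), C7-C4 measures 2.53 Å (0.18).

Where does the transition state lie? 34% of the stretch of the path in which the bonds change lies before the transition state. Judged by how far the bond changes have come at the transition state, 26% on average (under 40% early, over 60% late), the transition state is early; the per cent of the stretch says where it lies on the way, which is another measure.

How high is the saddle point? In the computed profile it has a barrier of 6.3 kcal/mol at B3LYP-D3(BJ)/def2-SVP in the gas phase, in electronic energy, above the complex of the two partners. Beside it stands a barrier of 8.1 kcal/mol at ωB97M-V/def2-TZVP//B3LYP-D3(BJ)/def2-SVP in the gas phase, in electronic energy, above the complex of the two partners.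

Move on along the path, with the same four carbons in view: C3 and C1, then C7 and C4. 50% of the way along the stretch of the path in which the bonds change, the electronic energy at B3LYP-D3(BJ)/def2-SVP in the gas phase lies 3.0 kcal/mol above the complex of the two partners; C3-C1 measures 2.29 Å (bond order 0.46), C7-C4 measures 2.21 Å (0.50).

The point at 50% of that stretch is not the path's end: its energy stands 58.9 kcal/mol above the minimum at the product end of the path. The calculation gives a -55.9 kcal/mol reaction energy at B3LYP-D3(BJ)/def2-SVP in the gas phase, in electronic energy, between the minima at the two ends of the path.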